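`O=c1o[cH:1][c:8](C(F)(F)F)[cH:6][cH:9]1.CO[C:5]#[CH:2]>>CO[C:5]1=[CH:2][C@H:9]2C(=O)O[C@@H:1]1[C:8](C(F)(F)F)=[CH:6]2`

`O=c1o[cH:1][c:8](-c2ccccc2)[cH:6][cH:9]1.CO[C:5]#[CH:2]>>CO[C:5]1=[CH:2][C@@H:9]2C(=O)O[C@H:1]1[C:8](c1ccccc1)=[CH:6]2`

Each of the two reactions drawn here, read from left to right, is a Diels-Alder reaction of a 2-pyrone with an alkyne.

Both the trifluoromethyl member and the phenyl member take the same alkyne, whose terminal carbon C2 bears a hydrogen and whose internal carbon C5 bears a methoxy group. The pyrone skeleton is also common to both: a six-membered ring of the carbonyl carbon, the ring oxygen, C1, C8, C6 and C9, with C1 bonded to the ring oxygen and C9 bonded to the carbonyl carbon. The diene within this ring runs from C1 through C8 and C6 to C9. In both members two bonds form, C9-C2 and C1-C5, so the carbon bearing the methoxy group becomes attached to the ring carbon beside the ring oxygen. No bond breaks as drawn. C8-C1 and C9-C6 drop to single bonds, C6-C8 rises to a double bond, and the triple bond C2-C5 becomes a double bond.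

One group is changed: C8 carries a trifluoromethyl group in the trifluoromethyl member and a phenyl group in the phenyl member. C8 itself forms neither new bond; it stands directly next to C1, one of the two ring atoms that do. Each product is a bridged bicyclic lactone. C1 and C9 are its bridgeheads, joined by three bridges of two atoms each: the ring oxygen with the carbonyl carbon, the C6-C8 double bond with the changed group on C8, and the C2-C5 double bond with the methoxy group on C5.

At 1.0 kcal/mol or less a gap counts as too close to call; each structure is optimised at B3LYP-D3(BJ)/def2-SVP, and the harmonic frequencies are computed on it at the same level; both members' barriers are counted from the separated molecules; the barriers are told at B3LYP-D3(BJ)/def2-SVP, in the gas phase, all of them; for the free energies every molecule counts as an ideal gas at 1 atm and 298.15 K; the free energy, unlike the electronic energy, counts that two separate molecules give up free motion to reach one saddle point.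

In electronic energy the calculation gives 17.2 kcal/mol for the trifluoromethyl member and 15.9 kcal/mol for the phenyl member; between the two lies a gap of 1.3 kcal/mol, the phenyl member being the lower.

In free energy the barrier is 30.6 kcal/mol for the trifluoromethyl member and 29.6 kcal/mol for the phenyl member: the two lie 1.0 kcal/mol apart, too close to call.

The barriers move by +13.4 kcal/mol for the trifluoromethyl member and by +13.7 kcal/mol for the phenyl member between electronic energy and free energy; the gap, the phenyl member's barrier less the trifluoromethyl member's, goes from -1.3 kcal/mol to -1.0 kcal/mol: a move of 0.3 kcal/mol.

Over 533 counted pairs, made of 315 reactions of this class, barriers move by 13.3 kcal/mol in the median, gaps by 0.6 kcal/mol, each taken without its sign; in eight of ten pairs the gap moves by 1.9 kcal/mol at most; among the 344 pairs with a called gap in electronic energy the order is the same in free energy for 265, the other way round for 4 and too close to call for 75; this pair is among those counted.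

With a further pair of the class in view, what the gap is in electronic energy serves as the estimate in free energy, and 1.9 kcal/mol is what eight of ten keep within; a barrier by itself moves by 13.3 kcal/mol in the median, at least twice as far as a gap (0.6 kcal/mol); these numbers leave aside how near the harmonic treatment comes to the truth.

Worked on this pair: a move of 0.3 kcal/mol, within the 1.9 kcal/mol that eight of ten keep; the pair's order, called in electronic energy, comes too close to call in free energy.

How often such an estimate holds was counted on some computed cases of the class; for further cases it may hold less often.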